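`C/[N:3]=[CH:5]/[CH:7]=[C:4](/c1ccccc1Cl)[O:1][C:8](C)=O`

N3-C8 has to be made and O1-C8 has to be broken in `C/[N:3]=[CH:5]/[CH:7]=[C:4](/c1ccccc1Cl)[O:1][C:8](C)=O>>C[N:3](/[CH:5]=[CH:7]\[C:4](c1ccccc1Cl)=[O:1])[C:8](C)=O`. The step drawn here, read from left to right, is a 1,5-shift of an acyl group from oxygen to nitrogen.

The reactant is an open chain of five atoms, O1, C4, C7, C5 and N3, with an acetyl group on O1 whose carbonyl carbon is C8. O1 is the singly bonded oxygen of an enol ester. C4 carries O1 and an ortho-chlorophenyl ring, and it is doubly bonded to C7. C7 and C5 each carry one hydrogen. C5 is doubly bonded to N3, an imine nitrogen that also bears a methyl group. As drawn, O1 and C5 stand cis across the double bond at C4.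

The product is an open-chain compound with an amide at one end and an aryl ketone at the other. N3 now holds three carbons: its methyl group, C5 and C8. O1 is the ketone oxygen on C4, and C4 is bonded to the ortho-chlorophenyl ring and to C7. Along the chain, the drawings differ at each link: C4-O1 rises to a double bond, C7-C4 drops to a single bond, C5-C7 rises to a double bond, and N3-C5 drops to a single bond. The new carbon-carbon double bond has N3 and C4 cis to each other as drawn.

Each reaction energy is taken between the reactant and the product, each at its lowest located minimum; the comparison is of electronic energies in the gas phase; the geometries come from B3LYP-D3(BJ)/def2-SVP and stay the same at both levels. At B3LYP-D3(BJ)/def2-SVP this step's reaction energy is -11.3 kcal/mol; at ωB97M-V/def2-TZVP it is -8.5 kcal/mol, a shift of +2.8 kcal/mol. Within the class, over 156 counted steps, the shift has a median of +2.6 kcal/mol, eight of ten from +0.7 kcal/mol to +3.4 kcal/mol; among those counted, this step lies inside that span. Given a further step of the class, the class's rule gives its reaction energy at ωB97M-V/def2-TZVP as the one at B3LYP-D3(BJ)/def2-SVP plus 2.6 kcal/mol, allowing 1.9 kcal/mol (how far the span above reaches from its median); the margin tells how well the one level can stand in for the other in this class, not how accurate either is. Worked on this step, -11.3 kcal/mol plus 2.6 kcal/mol makes -8.7 kcal/mol, where ωB97M-V/def2-TZVP gives -8.5 kcal/mol, a gap of 0.2 kcal/mol, inside the margin.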